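The trifluoromethyl member is `C[C:11]1=[CH:1][C@H:5]2[O:9][C:7](=O)[C@:3]1(C(F)(F)F)[CH:2]=[CH:8]2>>O=[C:7]=[O:9].C[c:11]1[c:3](C(F)(F)F)[cH:2][cH:8][cH:5][cH:1]1`, and the methoxy member is `CO[C@@:3]12[CH:2]=[CH:8][C@@H:5]([O:9][C:7]1=O)[CH:1]=[C:11]2C>>CO[c:3]1[cH:2][cH:8][cH:5][cH:1][c:11]1C.O=[C:7]=[O:9]`. One class holds both reactions shown: taken from left to right as drawn, either one is a retro-Diels-Alder loss of carbon dioxide from the bicyclic adduct of a 2-pyrone and an alkyne.

In both members the left-hand side is one molecule with the same frame: a six-membered carbon ring running C3, C2, C8, C5, C1, C11, with a methyl group on C11 and a bridge across C3 and C5 made of the carbonyl carbon C7 and the ring oxygen O9. The right-hand side is two molecules: carbon dioxide, built from C7, O9 and the carbonyl oxygen, and a benzene ring made of the six ring carbons. Two bonds are gone on the right, C3-C7 and C5-O9, and O9-C7 rises to a double bond in the carbon dioxide. The left-hand ring has two double bonds, C2-C8 and C11-C1, and two saturated carbons, C3 and C5. In the benzene ring C3-C2, C3-C11, C8-C5 and C5-C1 gain double-bond character. The one group that changes stands on C3: the trifluoromethyl group in the trifluoromethyl member, the methoxy group in the methoxy member. On the left it sits on C3, an atom at one end of the breaking bond C3-C7. On the right it stands on the ring carbon C3, next to C11 and across the ring from C5.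

The four reaction energies are computed at B3LYP-D3(BJ)/def2-SVP for the gas phase; reactants and products keep the structures optimised at B3LYP-D3(BJ)/def2-SVP, where their harmonic frequencies are computed as well; right-hand side less left-hand side, taken between the separate, relaxed molecules of the two sides: that is either member's reaction energy; lower means further towards the negative; at 1.0 kcal/mol or less apart, two reaction energies are too close to call; in the free energies the temperature is 298.15 K and each molecule is an ideal gas at 1 atm; both reactions split one molecule into two; the entropy gained with the new free motion enters only the free energy, with a minus sign. In electronic energy, -48.8 kcal/mol is computed as the reaction energy of the trifluoromethyl member, -51.5 kcal/mol as that of the methoxy member: the methoxy member is lower in reaction energy by 2.7 kcal/mol. Taken in free energy, the reaction energy is -62.8 kcal/mol in the trifluoromethyl member's case and -64.3 kcal/mol in the methoxy member's: the methoxy member is lower in reaction energy by 1.5 kcal/mol. The difference, the methoxy member's reaction energy less the trifluoromethyl member's, is itself a reaction energy: that of a formal exchange, the methoxy member's reaction run forwards and the trifluoromethyl member's run backwards. The trifluoromethyl member's reaction energy shifts by -14.0 kcal/mol between electronic energy and free energy; the methoxy member's shifts by -12.8 kcal/mol; the difference between the two changes by 1.2 kcal/mol, from -2.7 kcal/mol to -1.5 kcal/mol. For this class the count runs over 326 pairs, which draw on 245 reactions: the median shift of a reaction energy is 13.4 kcal/mol in size, the median change of a difference 0.4 kcal/mol; eight in ten differences change by 0.8 kcal/mol or less; for the 247 pairs that can be ranked in electronic energy, the ranking in free energy is the same in 213, reversed in none and too close to call in 34; this pair was itself counted. For one more pair from the class, take the difference in free energy to be its value in electronic energy: within 0.8 kcal/mol of that value eight times out of ten; of the 247 ranked pairs the ranking survives in 213; one reaction energy alone shifts by 13.4 kcal/mol in the median, at least double the 0.4 kcal/mol of a difference; the 0.8 kcal/mol reflects how the differences scatter, not how accurate the harmonic treatment is. For this pair the rule is off by 1.2 kcal/mol, a miss outside the 0.8 kcal/mol that covers eight pairs in ten; the methoxy member stays the lower member, in electronic energy and in free energy.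

How often such an estimate holds was counted on some computed cases of the class; for further cases it may hold less often.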